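Which bonds change in the step `CC(=O)/[CH:3]=[N+:7](\C)[CH2-:4].CO[CH:8]=[CH2:5]>>CO[C@@H:8]1[C@H:3](C(C)=O)[N:7](C)[CH2:4][CH2:5]1`, and what does each reacting atom bear? As drawn, from left to right, this step is a 1,3-dipolar cycloaddition of an azomethine ylide to an alkene. Two bonds form, C3-C8 and C4-C5, and none breaks. The ylide `CC(=O)/[CH:3]=[N+:7](\C)[CH2-:4]` has N7 at its centre: N7 carries the formal positive charge and a methyl group, and it is joined by a double bond to C3 and by a single bond to C4. C4 is a methylene carbon with the formal negative charge. C3 bears one hydrogen and the acetyl group. The alkene `CO[CH:8]=[CH2:5]` is methyl vinyl ether: C8 bears one hydrogen and the methoxy group, and C5 is its terminal methylene carbon. C8-C5 drops to a single bond, and so does C3-N7. The product `CO[C@@H:8]1[C@H:3](C(C)=O)[N:7](C)[CH2:4][CH2:5]1` is a five-membered ring of N7, C3, C8, C5 and C4 with no formal charge. In it, C3 is a stereocentre with the acetyl group, C8 is a stereocentre with the methoxy group, and N7 is a neutral amine nitrogen with its methyl group. The two barriers told here count from the separated molecules; in this class two molecules meet at the saddle point; all at B3LYP-D3(BJ)/def2-SVP in the gas phase, the geometries and harmonic frequencies too. At absolute zero the vibrations still hold energy, the zero-point energy; its change up to the saddle point corrects the electronic barrier. With zero-point energy the barrier of this step reads 3.5 kcal/mol, in electronic energy 2.4 kcal/mol: they differ by the correction, +1.1 kcal/mol. Four in five of 62 counted steps of the class show a correction from +1.2 kcal/mol to +1.8 kcal/mol, median +1.6 kcal/mol; this step's correction lies under that range. With 1.6 kcal/mol added, the electronic barrier met the barrier with zero-point energy within 0.4 kcal/mol in at least four of five counted steps; the same serves for a further step of the class. Here: 4.0 kcal/mol by the sum, 3.5 kcal/mol by the calculation: 0.5 kcal/mol apart, outside the margin.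

How often such an estimate holds was counted on some computed cases of the class; for further cases it may hold less often.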